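The step as drawn is `COC(=O)[N-:5][N+:4](C)=[CH2:8].C[C:6](CO)=[CH2:7]>>COC(=O)[N:5]1[N:4](C)[CH2:8][C@@:6](C)(CO)[CH2:7]1`. The groups on and next to the reacting atoms can be read directly from this drawing. N4 is the middle atom of the dipole: it carries a methyl group and the formal positive charge, and it stands between C8, a methylene end joined to it by a double bond, and N5, which carries the methoxycarbonyl group and the formal negative charge. On the alkene, C6 carries a methyl group and a hydroxymethyl group, while C7 is a methylene end with neither. The step drawn here, read from left to right, is a 1,3-dipolar cycloaddition of an azomethine imine to an alkene. Two bonds form: C8-C6 joins the methylene end of the dipole to the substituted alkene carbon, and N5-C7 joins the nitrogen bearing the methoxycarbonyl group to the methylene end of the alkene. In the drawn product, C8-N4 drops to a single bond, C6-C7 drops to a single bond, and the formal charges on N4 and N5 are gone. The product holds a five-membered ring with two adjacent nitrogens. No bond to the hydroxymethyl group or to the methoxycarbonyl group changes as drawn. C6 ends as a carbon with four carbon neighbours. In the calculation the transition state is endo, with the methyl group on C6 as the reference group.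

In what comes, unless the sentence names something else, read every energy as electronic energy at B3LYP-D3(BJ)/def2-SVP in the gas phase and every barrier as measured from the complex of the two partners. Likewise, by bond order is meant the Wiberg bond order in the IAO basis, by charge the IAO charge. Attention belongs on the two atom pairs C8-C6 and N5-C7. 1% into the stretch of the path in which the bonds change, the electronic energy at B3LYP-D3(BJ)/def2-SVP in the gas phase stands at 12.3 kcal/mol above the complex of the two partners; C8-C6 is 2.87 Å long (bond order 0.04), N5-C7 is 2.63 Å long (0.06).

Where on this path does the transition state lie? The transition state is reached at 47% of the stretch of the path in which the bonds change. And how high is it? The climb to it comes out as a 19.2 kcal/mol barrier at B3LYP-D3(BJ)/def2-SVP in the gas phase, in electronic energy, above the complex of the two partners. Beside that value stands a 21.3 kcal/mol barrier at ωB97M-V/def2-TZVP//B3LYP-D3(BJ)/def2-SVP in the gas phase, in electronic energy, above the complex of the two partners. How far have the forming bonds C8-C6 and N5-C7 come at that point? The two forming bonds have made 33% of their change in bond order at the transition state, on average: by that measure (under 40% early, over 60% late) it is early; where it lies on the way, in per cent of the stretch, is another measure. The path has a single stage.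

Then the same two pairs, C8-C6 and N5-C7, come into view again. 76% into the stretch of the path in which the bonds change, the electronic energy at B3LYP-D3(BJ)/def2-SVP in the gas phase stands at 4.7 kcal/mol above the complex of the two partners; C8-C6 is 1.80 Å long (bond order 0.79), N5-C7 is 1.93 Å long (0.68). From the point at 76% of that stretch the energy has 37.6 kcal/mol yet to fall to the minimum at the product end of the path. The path has a reaction energy of -32.9 kcal/mol at B3LYP-D3(BJ)/def2-SVP in the gas phase, in electronic energy, between the minima at the two ends of the path.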